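`COC(=O)[C:8]([C:7](CC#N)=[CH2:5])=[N+:3]=[N-:2]`

Let us look at the left-hand side before anything else. C8 carries the ester group and the diazo unit, with N3 bound to C8 and N2 at the end of that chain. Next to C8 stands C7, which bears a methylene linked to the cyano group, and C7 is doubly bonded to C5, a methylene end. So the chain runs from C5 through C7, C8 and N3 to N2, and its two ends are the atoms to watch. Here is the step as drawn: `COC(=O)[C:8]([C:7](CC#N)=[CH2:5])=[N+:3]=[N-:2]>>COC(=O)[C:8]1=[C:7](CC#N)[CH2:5][N:2]=[N:3]1`.

The step drawn here, read from left to right, is a 1,5-electrocyclisation of a vinyldiazo compound to a 3H-pyrazole.

On the right, a ring of five atoms has closed. The new bond is C5-N2. C7-C8 rises to a double bond, and C5-C7 and C8-N3 each drop to a single bond. The ester group stays on C8, and the methylene with its cyano group stays on C7.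

For a barrier we turn to the calculation. The saddle point and the minima on both sides were optimised at B3LYP-D3(BJ)/def2-SVP, and every other level we write down today is a single point on those geometries. How high is the barrier at each of them? How far apart do the numbers stand from level to level? And where does the product lie against the reactant?

The level is B3LYP-D3(BJ)/def2-SVP in the gas phase and the energies are given in electronic energy, unless something else is named; a barrier is counted from the reactant at its lowest located minimum.

We begin where the geometries come from, and the calculation gives a barrier in electronic energy above the reactant at its lowest located minimum at B3LYP-D3(BJ)/def2-SVP in the gas phase that comes to 27.6 kcal/mol. The first single point brings a barrier in electronic energy above the reactant at its lowest located minimum at B3LYP/6-31G(d)//B3LYP-D3(BJ)/def2-SVP in the gas phase that comes to 25.7 kcal/mol. Next on the board goes a barrier in electronic energy above the reactant at its lowest located minimum at M06-2X/6-311+G(d,p)//B3LYP-D3(BJ)/def2-SVP in the gas phase that comes to 31.2 kcal/mol. Beside it we write a barrier in electronic energy above the reactant at its lowest located minimum at M06-2X/def2-TZVP//B3LYP-D3(BJ)/def2-SVP in the gas phase that comes to 32.0 kcal/mol. The fourth single point yields a barrier in electronic energy above the reactant at its lowest located minimum at ωB97X-D/def2-TZVP//B3LYP-D3(BJ)/def2-SVP in the gas phase that comes to 29.6 kcal/mol.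

Now the product against the reactant, in the same order. We start with a reaction energy of -2.2 kcal/mol in electronic energy between the separate, relaxed molecules of the two sides at B3LYP-D3(BJ)/def2-SVP in the gas phase. The first single point brings a reaction energy of -6.5 kcal/mol in electronic energy between the separate, relaxed molecules of the two sides at B3LYP/6-31G(d)//B3LYP-D3(BJ)/def2-SVP in the gas phase. Then we write a reaction energy of -5.9 kcal/mol in electronic energy between the separate, relaxed molecules of the two sides at M06-2X/6-311+G(d,p)//B3LYP-D3(BJ)/def2-SVP in the gas phase. Beside it stands a reaction energy of -4.5 kcal/mol in electronic energy between the separate, relaxed molecules of the two sides at M06-2X/def2-TZVP//B3LYP-D3(BJ)/def2-SVP in the gas phase. The board closes this column with a reaction energy of -7.6 kcal/mol in electronic energy between the separate, relaxed molecules of the two sides at ωB97X-D/def2-TZVP//B3LYP-D3(BJ)/def2-SVP in the gas phase.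

Back to the barrier, and to how far each single point stands from the level of the geometries. For the first of them, set against B3LYP-D3(BJ)/def2-SVP, B3LYP/6-31G(d)//B3LYP-D3(BJ)/def2-SVP lowers the barrier, counted from the reactant at its lowest located minimum, by 1.9 kcal/mol, both in electronic energy in the gas phase. For the second, set against B3LYP-D3(BJ)/def2-SVP, M06-2X/6-311+G(d,p)//B3LYP-D3(BJ)/def2-SVP raises the barrier, counted from the reactant at its lowest located minimum, by 3.6 kcal/mol, both in electronic energy in the gas phase. For the third, set against B3LYP-D3(BJ)/def2-SVP, M06-2X/def2-TZVP//B3LYP-D3(BJ)/def2-SVP raises the barrier, counted from the reactant at its lowest located minimum, by 4.4 kcal/mol, both in electronic energy in the gas phase. And for the fourth, set against B3LYP-D3(BJ)/def2-SVP, ωB97X-D/def2-TZVP//B3LYP-D3(BJ)/def2-SVP raises the barrier, counted from the reactant at its lowest located minimum, by 2.0 kcal/mol, both in electronic energy in the gas phase.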